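Start with the quinone ring of `O=C1C=CC(=O)[C:1](Cl)=[CH:3]1`. Its carbons C1 and C3 are joined by a double bond, and each of them is bonded to a ring carbonyl carbon. C3 bears a hydrogen atom and C1 bears the chlorine atom. The same place on C1 holds a bromine atom in `O=C1C=CC(=O)C(Br)=C1`, a fluorine atom in `O=C1C=CC(=O)C(F)=C1` and a methoxycarbonyl group in `COC(=O)C1=CC(=O)C=CC1=O`. The partner is the same in all four members: `C=C[C:7]#[N+:2][O-:4]`. Its carbon C7 carries a vinyl group and is joined through N2 to O4.

What happens to these atoms? The chloro member serves as the example: `C=C[C:7]#[N+:2][O-:4].O=C1C=CC(=O)[CH:3]=[C:1]1Cl>>C=C[C:7]1=[N:2][O:4][C@H:3]2C(=O)C=CC(=O)[C@@:1]12Cl`. Two bonds form, C7-C1 and O4-C3, and at the transition state the reacting atoms form a ring of five atoms. C1-C3 drops to a single bond in the same step. C7-N2 is drawn as a triple bond in the reactant and as a double bond in the product. The product as drawn has a new five-membered ring fused to the six-membered ring of the quinone. The second double bond of the quinone and both ring carbonyl groups are drawn unchanged. C1 ends up bonded to C7, C3, a carbonyl carbon and the group that varies, while C3 keeps its hydrogen atom.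

Where does the variation sit? It stands directly on C1, one of the two carbons under attack, and C3 is one bond away from it. As drawn, the members fall into two groups by the atom bonded to C1. In the chloro, bromo and fluoro members that atom is a halogen with lone pairs. In the methoxycarbonyl member it is a carbon atom, itself part of a carbonyl group that also bears a methoxy group.

What order of barriers should these groups give? The forecaster reasoned that the pace of each reaction would depend mainly on how low the group pushed the empty orbital of the double bond under attack. The forecaster expected the methoxycarbonyl group to conjugate with that double bond and to lower its empty orbital markedly. The forecaster assumed that C3 would then welcome the oxygen while C1 would accept the dipole carbon. The forecaster judged that this effect would outweigh the size of the group, and that this member would have the lowest barrier. The forecaster thought that all three halogens would withdraw electrons and would also donate lone-pair density back into the double bond. The forecaster argued that this donation would be strongest for fluorine, whose tight lone pairs should overlap well with the carbon. Repulsion from those lone pairs was also expected to hinder the developing bond at C1. Bromine and chlorine were expected to donate back less and to stabilise the charge building up, with bromine expected to do this slightly better than chlorine. The forecaster reasoned that the barriers would rise from the methoxycarbonyl member to the bromo member, then the chloro member, then the fluoro member.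

How high are the barriers, then? What follows is electronic energy at ωB97M-V/def2-TZVP on geometries from B3LYP-D3(BJ)/def2-SVP in the gas phase wherever nothing else is named, with each barrier counted from the separated molecules. The blind forecast that the barriers would rise in the order the methoxycarbonyl member, the bromo member, the chloro member and the fluoro member holds as far as the calculation tells them apart: in rising order of the barrier in electronic energy above the separated molecules at ωB97M-V/def2-TZVP//B3LYP-D3(BJ)/def2-SVP in the gas phase: the methoxycarbonyl member, 7.2 kcal/mol; the bromo member, 10.9 kcal/mol, and the chloro member, 11.7 kcal/mol, about the same; the fluoro member, 13.3 kcal/mol. The series spans a range of 6.1 kcal/mol between the lowest and the highest value of the barrier in electronic energy above the separated molecules at ωB97M-V/def2-TZVP//B3LYP-D3(BJ)/def2-SVP in the gas phase in the series.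

Does the reaction energy go along with the barrier? For the whole series, in rising order of the reaction energy in electronic energy between the separate, relaxed molecules of the two sides at ωB97M-V/def2-TZVP//B3LYP-D3(BJ)/def2-SVP in the gas phase: the methoxycarbonyl member, -42.1 kcal/mol; the bromo member, -39.1 kcal/mol, and the fluoro member, -39.0 kcal/mol, and the chloro member, -38.3 kcal/mol, about the same.

How far have the new bonds come at the saddle point? Bond orders are Wiberg bond orders in the IAO basis, at B3LYP-D3(BJ)/def2-SVP. The transition state is early in all four members. The two forming bonds have made 33% of their change in bond order on average at the transition state of the chloro member, and the two forming bonds have made 32% of their change in bond order on average at the transition state of the bromo member. The two forming bonds have made 32% of their change in bond order on average at the transition state of the methoxycarbonyl member, and the two forming bonds have made 33% of their change in bond order on average at the transition state of the fluoro member.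

How evenly do the bonds change? The calculation assigns a synchronicity of 0.92 at the transition state of the chloro member and a synchronicity of 0.92 at the transition state of the bromo member. Beside these stand a synchronicity of 0.98 at the transition state of the methoxycarbonyl member and a synchronicity of 0.87 at the transition state of the fluoro member.

Does the C7-C1 distance at the transition state go along with the barrier? In rising order of the length of C7-C1 at the transition state: the fluoro member, 2.09 Å; the chloro member, 2.13 Å, and the bromo member, 2.14 Å, about the same; the methoxycarbonyl member, 2.19 Å. Among the four members, in every pair that differs in both, the lower barrier in electronic energy above the separated molecules at ωB97M-V/def2-TZVP//B3LYP-D3(BJ)/def2-SVP in the gas phase goes with the longer C7-C1 distance at the transition state. The other new bond is O4-C3.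

Does the O4-C3 distance at the transition state go along with the barrier? In rising order of the length of O4-C3 at the transition state: the methoxycarbonyl member, 2.12 Å; the bromo member, 2.17 Å, and the chloro member, 2.18 Å, about the same; the fluoro member, 2.22 Å. Among the four members, in every pair that differs in both, the lower barrier in electronic energy above the separated molecules at ωB97M-V/def2-TZVP//B3LYP-D3(BJ)/def2-SVP in the gas phase goes with the shorter O4-C3 distance at the transition state.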